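A: One look at the structures: `c1(-c2nc(C([c:5]3[cH:3]cc([c:4]([cH:9]3)[O:10][C:7](C)([CH:8]=[CH2:1])C)C)=O)ccc2)ccc(O)c(C)c1>>CC1[C:4]([C@@H:9]([C:5](=[CH:3]C=1)C(=O)c1cccc(-c2cc(c(cc2)O)C)n1)[CH2:1][CH:8]=[C:7](C)C)=[O:10]`. The forecaster thought at once that the benzene ring would be lost in the product, and that this loss would weigh on the barrier.

B: What kind of step are we looking at?

A: As drawn, the step is the Claisen rearrangement of an allyl aryl ether.

B: Which bonds does the drawing change?

A: C1-C9 forms and C7-O10 breaks. C9 is the ring carbon between C4, which bears the ether oxygen, and C5, which bears the aroyl group. In the product, O10-C4 becomes a double bond, C8-C7 and C5-C3 rise to double bonds too, and C1-C8, C4-C9 and C9-C5 drop to single bonds.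

B: What did the forecaster make of the ether carbon C7? It bears two methyl groups.

A: The forecaster reasoned that these methyl groups would weaken C7-O10. It also reasoned that they would favour allyl-cation-like or radical-like character along C7-C8-C1. The forecaster judged that the methylene C1 should form its bond with no penalty.

B: And the aroyl group on C5?

A: The forecaster thought that this group could conjugate with the dienone taking shape, and that it would help slightly. The forecaster concluded that these effects together would bring the barrier down from that of a plain allyl aryl ether.

B: What transition state did that suggest?

A: The forecaster pictured a transition state in which C7-O10 would be stretched beyond that of a parent system. It reasoned that the benzene ring would resist attack until late, so C1-C9 would remain long at the saddle point.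

B: Now the calculation. What stands behind its numbers?

A: OrbMol v2 (a neural network potential) yielded both geometries and energies. Here, barriers count from the path's first minimum, in gas-phase electronic energy, unless said otherwise. The barrier belongs to a single starting conformer.

B: How do the two sides of the step compare?

A: The calculation places an 8.6 kcal/mol reaction energy between the two end minima.

B: And how high is the saddle point?

A: This step has a barrier that comes to 35.8 kcal/mol. The blind forecast of 29.0 kcal/mol for the barrier was 6.8 kcal/mol too low.

B: Take the new bond next. What are its distances?

A: The product has C1-C9 at 1.57 Å at the end of the path, and the saddle point has C1-C9 of length 2.19 Å at the saddle. The forecast of 2.55 Å for C1-C9 lay 0.36 Å too long.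

B: What about its bonding there?

A: GFN2-xTB supplied the bond orders, of Wiberg's kind. The saddle point carries a bond order of 0.33 for C1-C9 at the transition state.

B: What do the ring bonds look like in that structure?

A: The ring holds a bond order of 1.21 for C4-C9, a bond order of 1.24 for C9-C5 and a bond order of 1.50 for C5-C3.

B: And the allyl unit with its oxygen?

A: The allyl unit holds a bond order of 1.49 for C1-C8 and a bond order of 1.40 for C8-C7. The oxygen side shows a bond order of 1.44 for O10-C4.

B: That leaves the bond that breaks.

A: At the transition state it has a bond order of 0.27 for C7-O10. The reactant has C7-O10 of length 1.45 Å at the path's start, and the optimised saddle point shows a C7-O10 distance of 2.14 Å in the transition structure. The forecast of 2.25 Å for C7-O10 proved 0.11 Å too long. The potential was fitted to ωB97M-V in def2-TZVPD. To agree with DFT on steps of this kind, the energy of the saddle point was lowered by three tenths of a kcal/mol.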